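In `C[C:5](=[O:7])[SiH2:2]c1cccc(F)c1>>C[C:5][O:7][SiH2:2]c1cccc(F)c1`, Si2-O7 forms. Si2-C5 breaks. The step drawn here, read from left to right, is a 1,2-shift of silicon from carbon to oxygen in an acylsilane. In the same step, C5-O7 drops to a single bond. The reactant, `C[C:5](=[O:7])[SiH2:2]c1cccc(F)c1`, is a single neutral molecule built from a methyl group, a carbonyl unit and a silyl group bearing an aryl ring. The carbonyl unit consists of C5 double-bonded to O7. C5 has three neighbours as drawn: the carbon of the methyl group, O7 and Si2. O7 is terminal in the reactant, bonded to C5 alone. Si2 has four neighbours: C5, two hydrogens and one carbon of a benzene ring. That ring carries one fluorine atom, meta to the ring carbon attached to silicon, and no other substituent. No second molecule takes part, and the drawn atoms are the same on both sides of the arrow. The methyl group, the two hydrogens on silicon, the ring and its fluorine atom stand unchanged on both sides, and none of their bonds is among those that change. In the product, `C[C:5][O:7][SiH2:2]c1cccc(F)c1`, the new bond is Si2-O7. O7 now bears both C5 and Si2, Si2 bears O7 in place of C5, and C5 bears the methyl group and O7 alone, a two-coordinate carbene carbon with no hydrogen on it. Barriers from the reactant at its lowest located minimum, in electronic energy, in the gas phase, on geometries optimised at B3LYP-D3(BJ)/def2-SVP. At B3LYP/def2-SVP this step's barrier is 35.3 kcal/mol, at B3LYP-D3(BJ)/def2-SVP 36.5 kcal/mol: a move by +1.2 kcal/mol. Over 41 steps of the class, computed alike, that change has a median of +1.4 kcal/mol; its middle eight tenths run from +0.5 kcal/mol to +2.1 kcal/mol: this step lies inside that span. The barrier at B3LYP/def2-SVP with the class's median added came within 0.9 kcal/mol of the barrier at B3LYP-D3(BJ)/def2-SVP in eight of ten or more of these steps: allow for as much on a next step of the class. For this step the sum is 36.7 kcal/mol and the barrier at B3LYP-D3(BJ)/def2-SVP 36.5 kcal/mol: 0.2 kcal/mol apart, within the allowance; without the median added the miss is 1.2 kcal/mol; this step is one of the 41 steps counted.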